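`COC[C:1]1([C:4](=O)[N:7]=[N+:2]=[N-:9])CC1>>COC[C:1]1([N:7]=[C:4]=O)CC1.[N:2]#[N:9]`

`N#Cc1ccc([C:1]2([C:4](=O)[N:7]=[N+:2]=[N-:9])CC2)cc1>>N#Cc1ccc([C:1]2([N:7]=[C:4]=O)CC2)cc1.[N:2]#[N:9]`

As drawn, from left to right, either reaction is a Curtius rearrangement.

The reacting core is the same in both reactions: a three-membered carbocycle in which the ring carbon C1 holds an acyl azide. C1 is bonded to the carbonyl carbon C4; C4 carries the carbonyl oxygen and the azide nitrogen N7; N7 is bonded to the central nitrogen N2, which is bonded to the terminal nitrogen N9. The other two ring atoms are methylene carbons, and neither is labelled. In each reaction the bond C1-N7 forms, while C1-C4 and N7-N2 break in the same step. C1 thus moves with its ring from carbon to nitrogen. C4-N7 rises to a double bond and N2-N9 rises to a triple bond. The carbonyl oxygen stays on C4. The one change lies in the group on C1, the second substituent beside the acyl azide. In the methoxymethyl member it is a methylene carbon joined to the oxygen of a methoxy group. In the 4-cyanophenyl member it is a benzene ring with a cyano group at the position opposite C1. Either group sits directly on C1, an atom that gains one bond and loses another, and no bond inside either group changes. Each reaction gives two products: a cyclopropane with the isocyanate nitrogen N7 and the unchanged group on C1, and dinitrogen, formed from N2 and N9.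

At 1.0 kcal/mol or less a gap counts as too close to call; one set of geometries, from the gas phase, serves both media; every barrier below is an electronic energy at B3LYP-D3(BJ)/def2-SVP; a barrier means, for both members, the height above the reactant at its lowest located minimum. In the gas phase the calculation gives 41.2 kcal/mol for the methoxymethyl member and 38.3 kcal/mol for the 4-cyanophenyl member; the gap is 2.9 kcal/mol, and the lower barrier is the 4-cyanophenyl member's. The methoxymethyl member comes to a barrier of 38.8 kcal/mol in a conductor-like polarizable continuum model of acetonitrile, the 4-cyanophenyl member to one of 37.6 kcal/mol, a gap of 1.2 kcal/mol with the 4-cyanophenyl member as the lower. Going from the gas phase to the conductor-like model of acetonitrile, the barrier of the methoxymethyl member moves by -2.4 kcal/mol, that of the 4-cyanophenyl member by -0.7 kcal/mol; the gap, the 4-cyanophenyl member's barrier less the methoxymethyl member's, goes from -2.9 kcal/mol to -1.2 kcal/mol: a move of 1.7 kcal/mol. Across 238 counted pairs of 183 reactions in this class, the sizes of the moves have these medians: 1.4 kcal/mol for a barrier, 0.3 kcal/mol for a gap; for eight of ten gaps the move is 0.7 kcal/mol or less; of the 100 pairs whose gap is called in the gas phase, the order in the conductor-like model of acetonitrile is the same in 85, the reverse in none and too close to call in 15; the class's count takes in this pair too. Where a further pair of the class comes in, the gap in the gas phase stands for the gap in the conductor-like model of acetonitrile, give or take 0.7 kcal/mol in eight cases of ten; against a gap's 0.3 kcal/mol, a barrier's own median move is 1.4 kcal/mol: twice as much or more; these numbers leave aside how near the continuum model comes to the truth. For this pair the gap's move is 1.7 kcal/mol: beyond the 0.7 kcal/mol that covers eight cases of ten; the order of the two holds, with the 4-cyanophenyl member the lower in the gas phase as in the conductor-like model of acetonitrile.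

How often such an estimate holds was counted on some computed cases of the class; for further cases it may hold less often.

Outside that comparison, on the same geometries, the more reliable ωB97M-V/def2-TZVP gives gas-phase barriers of 32.3 kcal/mol for the methoxymethyl member and 30.4 kcal/mol for the 4-cyanophenyl member. In acetonitrile, by the same solvent shifts as above, they become 29.9 kcal/mol for the methoxymethyl member and 29.7 kcal/mol for the 4-cyanophenyl member, so there the two barriers are too close to rank.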